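`O=[C:7]=[CH:3]C(F)(F)F.COC(=O)OC[CH:4]=[O:6]>>COC(=O)OC[C@@H:4]1[C@H:3](C(F)(F)F)[C:7](=O)[O:6]1`

`O=[C:7]=[CH:3]F.COC(=O)OC[CH:4]=[O:6]>>COC(=O)OC[C@@H:4]1[C@H:3](F)[C:7](=O)[O:6]1`

Each of the two reactions drawn here, read from left to right, is a [2+2] cycloaddition of a ketene with a carbonyl compound to a beta-lactone.

What stays the same in both: the partner is one aldehyde, with C4 as the aldehyde carbon and O6 as its oxygen. C4 bears a methylene, and the oxygen on that methylene links on to a methyl carbonate group. The ketene core is shared as well: C7 is the central carbon, double-bonded to its own oxygen and to C3, and C3 carries one hydrogen.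

Bonds, told once for the trifluoromethyl member and the fluoro member alike. Two bonds form: C3-C4 joins the end carbon of the ketene to the aldehyde carbon, and C7-O6 joins the central carbon of the ketene to the aldehyde oxygen. C3-C7 drops to a single bond, and C4-O6 drops to a single bond.

The one change is the group on C3. In the trifluoromethyl member it is a trifluoromethyl group, attached through its carbon; in the fluoro member it is a lone fluorine atom. Either way it stands directly on a reacting atom, the one that takes on the new bond to C4.

Each product is a beta-lactone, a four-membered ring with one oxygen in it. Going round: C4, C3, C7, O6, then back to C4. C7 keeps its oxygen as the lactone carbonyl, C3 holds the varied group and its hydrogen, and C4 holds the methylene with the carbonate. C3 and C4 are drawn as stereocentres.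

The numbers compared are electronic energies in the gas phase; two barriers that lie 1.0 kcal/mol or less apart count as too close to call; both levels are asked on one set of geometries, optimised at B3LYP-D3(BJ)/def2-SVP; a barrier means, for both members, the height above the separated molecules.

The trifluoromethyl member's barrier stands at 27.2 kcal/mol and the fluoro member's at 15.3 kcal/mol at B3LYP/def2-SVP: the fluoro member has the lower one, by 11.9 kcal/mol.

The barriers at B3LYP-D3(BJ)/def2-SVP are 20.2 kcal/mol for the trifluoromethyl member and 9.7 kcal/mol for the fluoro member; the gap is 10.5 kcal/mol, and the lower barrier is the fluoro member's.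

Set against B3LYP/def2-SVP, B3LYP-D3(BJ)/def2-SVP moves the trifluoromethyl member's barrier by -7.0 kcal/mol and the fluoro member's by -5.6 kcal/mol; the fluoro member's barrier less the trifluoromethyl member's makes a gap of -11.9 kcal/mol before the change and of -10.5 kcal/mol after, a move of 1.4 kcal/mol.

For the 461 pairs counted in this class, which 357 reactions make up, 5.6 kcal/mol is the median size of a barrier's move and 0.7 kcal/mol that of a gap's; eight of ten gaps move by 1.4 kcal/mol or less; of the 356 pairs whose gap is called at B3LYP/def2-SVP, the order is kept at B3LYP-D3(BJ)/def2-SVP by 318, turned round by 1 and too close to call for 37; this pair is one of those counted.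

If a further pair of this class is in question, carry the gap over from B3LYP/def2-SVP to B3LYP-D3(BJ)/def2-SVP unchanged and allow 1.4 kcal/mol, which covers eight cases of ten; against a gap's 0.7 kcal/mol, a barrier's own median move is 5.6 kcal/mol: twice as much or more; how true either level is lies outside these numbers.

This pair's own move of the gap, 1.4 kcal/mol, lies within the 1.4 kcal/mol of eight in ten; the order of the two holds, with the fluoro member the lower at B3LYP/def2-SVP as at B3LYP-D3(BJ)/def2-SVP.

How often such an estimate holds was counted on some computed cases of the class; for further cases it may hold less often.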